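In `C[C:3](C)=[C:1]([C:7](=O)NO)[NH2:8]>>C[C:3](C)([C:7](=O)NO)[C-:1]=[NH2+:8]`, the bond to be made is C7-C3 and the bond to be broken is C7-C1. Its class: steps of two public data sets, computed anew, in which bonds between the same elements form, break and change their order in the same pattern. The reactant is an open chain with one carbon-carbon double bond, C1-C3, and no formal charge on any atom. C3, at one end of that bond, carries two methyl groups. C1, at the other end, carries the amino group through N8 and also the carbonyl carbon C7. C7 belongs to a hydroxamic acid group: it bears a carbonyl oxygen and a nitrogen, and that nitrogen bears a hydroxyl group and one hydrogen. C7 is the atom that changes partners: it leaves C1 and attaches to C3, taking the whole hydroxamic acid group with it. Two further bonds change their order in the same step. C1-C3 drops to a single bond, and C1-N8 rises to a double bond. At the saddle point, three of the four labelled atoms form a ring, and a bond that changes lies outside it. The two methyl groups stay on C3, and the carbonyl oxygen and the nitrogen stay on C7 as drawn. No hydrogen changes its atom, and N8 holds two hydrogens on both sides of the reaction. In the product, C3 is a saturated carbon with four carbon neighbours: the two methyl carbons, C7 and C1. C1 now bears N8 and C3 alone and carries a formal negative charge, while N8 carries a formal positive charge, and the molecule as a whole stays neutral. Neither drawn molecule contains a ring.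

Gas phase, electronic energies, barriers from the minimum at the reactant end of the path; the geometries come from B3LYP-D3(BJ)/def2-SVP. -0.3 kcal/mol: by so much this step's barrier moves from B3LYP/def2-SVP, 63.2 kcal/mol, to B3LYP-D3(BJ)/def2-SVP, 62.9 kcal/mol. The 116 steps of its class computed alike show -0.1 kcal/mol in the median for that change, eight of ten between -0.6 kcal/mol and +0.3 kcal/mol: this step lies inside that span. A small median move, -0.1 kcal/mol: what counts on a next step of this class computed alike is the allowance, 0.5 kcal/mol around the barrier at B3LYP/def2-SVP with the median added: it held in eight of ten or more of these steps. This step's own sum, 63.1 kcal/mol, misses its barrier at B3LYP-D3(BJ)/def2-SVP by 0.2 kcal/mol: within the allowance; taken as it is, the barrier at B3LYP/def2-SVP misses that at B3LYP-D3(BJ)/def2-SVP by 0.3 kcal/mol; this step is itself among the 116 steps counted.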